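A: The forecaster's first thought on seeing the structures went to boron. It reasoned that each sulfonate group should pull electron density from boron through oxygen, leaving an empty orbital eager for a donor.

B: Show me the structures.

A: Here is the step: `CS(=O)(=O)O[B:9](OS(C)(=O)=O)[CH2:7][C:3](C)=[O:1]>>CS(=O)(=O)O[B:9](OS(C)(=O)=O)[O:1][C:3](C)=[CH2:7]`.

The step drawn here, read from left to right, is a 1,3-shift of boron from carbon to oxygen in an alpha-boryl ketone.

B: Read the drawing for me.

A: On the left B9 is bonded to C7 and to two sulfonate oxygens. C7 is joined to C3, and C3 carries a methyl group and the carbonyl oxygen O1. On the right B9 is bonded to O1 and to the same two sulfonate oxygens, and C3 and C7 share the double bond. So B9-O1 forms, B9-C7 breaks, C7-C3 rises to a double bond and C3-O1 drops to a single bond.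

B: What role did the forecaster give the oxygen?

A: It reasoned that O1 should be a good donor held close by the short tether. Even in the reactant the oxygen should lean toward boron, and that contact should cost little. The forecaster thought this lean would organise the geometry and help the new bond form.

B: What about the energy of the step?

A: The forecaster judged the carbon-boron bond to be weaker than the boron-oxygen bond being formed, so the step should run clearly downhill. It reasoned that a downhill step with this arrangement in place should ease the climb.

B: And the look of the transition state?

A: The forecaster concluded that the transition state should be early, since the step should be downhill and the oxygen should already be near boron. It expected B9-C7 to be stretched only moderately from a normal single bond. It expected B9-O1 to stay long beside a finished borate bond.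

B: Then on to the calculation. Take the bond that breaks.

A: The optimised reactant has a B9-C7 distance of 1.57 Å at the reactant end of the path. At the transition state the calculation finds a B9-C7 distance of 1.93 Å at the transition state. The forecast of 1.82 Å for B9-C7 came out 0.11 Å too short, which counts as a hit.

B: And the bond that forms?

A: The product end of the path has a B9-O1 distance of 1.34 Å at the product end of the path. At the transition state stands a B9-O1 distance of 1.48 Å at the transition state. The forecast of 2.00 Å for B9-O1 came out 0.52 Å too long.

B: What kind of saddle point is it?

A: It has a single imaginary frequency of 456i cm-1. Of the stretching of the two forming and breaking bonds in the imaginary mode, B9-C7 makes up 90%. The path has a single stage.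

B: What about the bonding there?

A: Bond orders are Wiberg bond orders in the IAO basis and charges are IAO charges, at B3LYP-D3(BJ)/def2-SVP. At the transition state the bonds that form and break show B9-O1 with a bond order of 0.79 at the transition state and B9-C7 with a bond order of 0.46. The remaining two show C7-C3 with a bond order of 1.42 and C3-O1 with a bond order of 1.19.

B: How far along does that put the bonds to boron?

A: B9-O1 has made 66% of its change in bond order, and B9-C7 has made 53% of its change in bond order. On average the two forming and breaking bonds stand at 59% of their change in bond order. The blind forecast that the transition state would be early does not hold: this is a central transition state.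

B: And the charges?

A: For boron, the reactant end has a charge of 0.53 e on B9 at the reactant end of the path, and the transition state has a charge of 0.56 e on B9 at the transition state. For oxygen, the reactant end has a charge of -0.43 e on O1 at the reactant end of the path, and the transition state has a charge of -0.40 e on O1 at the transition state.

B: Now the energies.

A: The level is ωB97X-D/def2-TZVP//B3LYP-D3(BJ)/def2-SVP in the gas phase and the energies are given in electronic energy, unless something else is named; a barrier is counted from the reactant at its lowest located minimum. Between the two sides the calculation has a -8.2 kcal/mol reaction energy in electronic energy between the separate, relaxed molecules of the two sides at ωB97X-D/def2-TZVP//B3LYP-D3(BJ)/def2-SVP in the gas phase.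

B: Does a continuum medium shift the barrier?

A: Going from the gas phase to the SMD (solvation model based on density) continuum model of acetonitrile at B3LYP-D3(BJ)/def2-SVP, in electronic energy, moves the barrier, counted from the reactant at its lowest located minimum, by 0.7 kcal/mol, which counts as about the same. Going from the gas phase to the SMD (solvation model based on density) continuum model of toluene at B3LYP-D3(BJ)/def2-SVP, in electronic energy, moves the barrier, counted from the reactant at its lowest located minimum, by 0.5 kcal/mol, which counts as about the same.

B: And the barrier itself?

A: On the geometries optimised at B3LYP-D3(BJ)/def2-SVP, the saddle point's and those of the minima on both sides, the barrier in electronic energy above the reactant at its lowest located minimum in the gas phase comes to 16.2 kcal/mol at B3LYP-D3(BJ)/def2-SVP, 14.6 kcal/mol at M06-2X/6-311+G(d,p), 12.8 kcal/mol at M06-2X/6-31G(d), 12.5 kcal/mol at M06-2X/def2-TZVP and 15.7 kcal/mol at ωB97X-D/def2-TZVP. The blind forecast of 14.0 kcal/mol for the barrier in electronic energy above the reactant at its lowest located minimum at ωB97X-D/def2-TZVP//B3LYP-D3(BJ)/def2-SVP in the gas phase came out 1.7 kcal/mol too low, which counts as a hit.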